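`C[N@+:5](Cc1ccccc1)([CH2:2][C:8]#[CH:9])[O-:1]>>C[N:5](Cc1ccccc1)[O:1][CH:9]=[C:8]=[CH2:2]`

`C[N@@+:5](c1ccccc1)([CH2:2][C:8]#[CH:9])[O-:1]>>C[N:5](c1ccccc1)[O:1][CH:9]=[C:8]=[CH2:2]`

The pair shown is made of two reactions of a single class: each time, from left to right as drawn, a [2,3] shift of propargylamine N-oxides to O-allenyl hydroxylamines.

The one change between the two structures is the group on N5: a benzyl group in the benzyl member, a phenyl group in the phenyl member. In both members a single molecule stands on the left-hand side. Its N5 carries a positive charge and is bonded to O1, which carries a negative charge, to a methyl group, to the varied group and to the methylene carbon C2. C2 is bonded to C8, and C8 to the terminal carbon C9 by a triple bond. The right-hand side is again a single molecule, now uncharged. C9-O1 is a new bond, and C2-N5 is lost. C9-C8 is a double bond on this side, and C8-C2, a single bond on the left, is a double bond as well, so C9, C8 and C2 form a chain with two double bonds, joined through C9 to O1. The varied group sits on N5 on both sides, on an atom whose bond changes. In the benzyl member a methylene carbon stands between the ring and N5; in the phenyl member a ring carbon is bonded to N5 directly.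

Reactants and products keep the structures optimised at B3LYP-D3(BJ)/def2-SVP, at whichever level their energy is computed; which member has the lower, that is the more negative, reaction energy is said only for differences above 1.0 kcal/mol; the reaction energies compared are electronic ones, for the gas phase; a reaction energy is, for both members, the difference between the reactant and the product, each at its lowest located minimum, left-hand side subtracted from right-hand side.

At B3LYP-D3(BJ)/def2-SVP the benzyl member shows a reaction energy of -17.6 kcal/mol, the phenyl member one of -25.5 kcal/mol, so that the phenyl member lies 7.9 kcal/mol lower.

At B3LYP-D3(BJ)/def2-TZVP the reaction energy of the benzyl member is -13.5 kcal/mol and that of the phenyl member -20.8 kcal/mol: the phenyl member is lower in reaction energy by 7.3 kcal/mol.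

Run the phenyl member's reaction forwards and the benzyl member's backwards, on paper: the energy of that exchange is the phenyl member's reaction energy less the benzyl member's.

From B3LYP-D3(BJ)/def2-SVP to B3LYP-D3(BJ)/def2-TZVP, +4.1 kcal/mol is the shift of the benzyl member's reaction energy and +4.7 kcal/mol that of the phenyl member's; the difference reads -7.9 kcal/mol at B3LYP-D3(BJ)/def2-SVP and -7.3 kcal/mol at B3LYP-D3(BJ)/def2-TZVP and so changes by 0.6 kcal/mol.

In this class, where 46 pairs of 36 reactions are counted, by size, reaction energies shift by 4.8 kcal/mol in the median and differences change by 0.1 kcal/mol; eight in ten differences change by no more than 0.5 kcal/mol; of 25 pairs with a lower member at B3LYP-D3(BJ)/def2-SVP, that member is still the lower at B3LYP-D3(BJ)/def2-TZVP in 23, the other one in none, and the call is too close in 2; the pairs counted for the class include this pair.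

If a further pair from the class is to be judged, the difference at B3LYP-D3(BJ)/def2-SVP is kept as the estimate at B3LYP-D3(BJ)/def2-TZVP, with 0.5 kcal/mol either way covering eight cases out of ten; in 23 of the 25 ranked pairs the lower member stays the same; a difference changes by 0.1 kcal/mol in the median, a reaction energy on its own shifts by 4.8 kcal/mol: at least twice as much; agreement between the two settings is counted; the accuracy of either level is a separate matter.

For this pair the rule is off by 0.6 kcal/mol, a miss outside the 0.5 kcal/mol that covers eight pairs in ten; the ranking is the same both times: the phenyl member lies lower at B3LYP-D3(BJ)/def2-SVP and at B3LYP-D3(BJ)/def2-TZVP.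

How often such an estimate holds was counted on some computed cases of the class; for further cases it may hold less often.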